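`[CH2:8]=[S+:7][O-:9].CC/[CH:3]=[CH:6]/C=O>>CC[C@@H:3]1[O:9][S:7][CH2:8][C@H:6]1C=O`

`[CH2:8]=[S+:7][O-:9].CO/[CH:3]=[CH:6]/C=O>>CO[C@@H:3]1[O:9][S:7][CH2:8][C@H:6]1C=O`

The two reactions drawn here belong to one class: read from left to right, each is a 1,3-dipolar cycloaddition of a sulfine (a thiocarbonyl oxide) to an alkene.

The one change: C3 carries an ethyl group in the ethyl member and a methoxy group, bound through its oxygen, in the methoxy member. C3 is an alkene carbon that gains a bond, so the changed group sits directly on a reacting atom. Everything else is shared. The sulfine is a methylene carbon, C8, double-bonded to a positively charged S7, which also holds the negatively charged O9. The alkene partner is an aldehyde: C3 is double-bonded to C6, and C6 bears the formyl group, trans to the changed group. Two bonds form, C8-C6 and O9-C3. No bond breaks as drawn. C6-C3 drops to a single bond, and C8-S7 drops to a single bond. Each product is a neutral saturated ring of five atoms, C3, O9, S7, C8, C6, with the changed group on C3 and the formyl group on C6.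

Both kinds of energy rest on the geometries computed at B3LYP-D3(BJ)/def2-SVP, and the harmonic frequencies are computed there too; a barrier means, for both members, the height above the separated molecules; at 1.0 kcal/mol or less a gap counts as too close to call; the numbers compared are barriers at B3LYP-D3(BJ)/def2-SVP in the gas phase; 298.15 K and 1 atm, ideal gas, are the conditions of the free energies; the free energy, unlike the electronic energy, counts that two separate molecules give up free motion to reach one saddle point. The members are compared by their exo transition states, and the endo ones are left out.

In electronic energy, the ethyl member has a barrier of 8.7 kcal/mol and the methoxy member one of 6.3 kcal/mol, a gap of 2.4 kcal/mol with the methoxy member as the lower.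

The barriers in free energy are 22.6 kcal/mol for the ethyl member and 20.1 kcal/mol for the methoxy member; the methoxy member's is the lower by 2.5 kcal/mol.

Between electronic energy and free energy the two barriers move by +13.9 kcal/mol (the ethyl member) and +13.8 kcal/mol (the methoxy member); with its sign, as the methoxy member's barrier less the ethyl member's, the gap reads -2.4 kcal/mol and then -2.5 kcal/mol: a move of 0.1 kcal/mol.

Taking the counted pairs of the class together, 436 pairs of 356 reactions, a single barrier moves by a median of 14.8 kcal/mol, the gap of a pair by a median of 0.4 kcal/mol, signs left aside; eight of ten gaps keep within 0.8 kcal/mol; of the 297 pairs whose gap is called in electronic energy, the order is kept in free energy by 245, turned round by none and too close to call for 52; the count holds this pair too.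

If a further pair of this class is in question, the gap in electronic energy stands for the gap in free energy, give or take 0.8 kcal/mol in eight cases of ten; a single barrier is another matter: its median move, 14.8 kcal/mol, is at least twice the gap's, 0.4 kcal/mol; none of these numbers says how accurate the harmonic treatment is.

This pair's own move of the gap, 0.1 kcal/mol, lies within the 0.8 kcal/mol of eight in ten; the order of the two holds, with the methoxy member the lower in electronic energy as in free energy.

How often such an estimate holds was counted on some computed cases of the class; for further cases it may hold less often.

A basis as small as def2-SVP describes oxidised sulfur poorly. The electronic barriers are better taken from ωB97M-V/def2-TZVP, which on the same geometries gives 19.2 kcal/mol for the ethyl member and 17.0 kcal/mol for the methoxy member.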